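Question: trace the step `COC(=O)[C:4]#[N+:5][N-:7]C.c1csc([C:6]#[CH:3])c1>>COC(=O)[c:4]1[n:5][n:7](C)[c:6](-c2cccs2)[cH:3]1` from the two partners to the ring, bond by bond, and state the barrier and the place of the transition state.

Answer: two bonds have to be made, C4-C3 and N7-C6, and no bond is drawn as breaking. In `COC(=O)[C:4]#[N+:5][N-:7]C`, C4 carries the ester group and is joined by a triple bond to N5, which bears the formal positive charge; N5 is joined to N7, which bears the formal negative charge and the methyl group. In `c1csc([C:6]#[CH:3])c1`, C3 carries hydrogen, C6 carries the thiophene ring, and the two are joined by a triple bond. The chain C4, N5, N7 thus offers two ends, C4 and N7, and the alkyne offers C3 and C6, so a new ring closes. The drawn product `COC(=O)[c:4]1[n:5][n:7](C)[c:6](-c2cccs2)[cH:3]1` holds a five-membered ring of C4, N5, N7, C6 and C3. There C3 stands between C4 and C6, the ester group stays on C4, and the methyl group on N7 has the thiophene ring on C6 as its neighbour. C4-N5 and C3-C6, drawn as triple bonds on the left, stand as ring bonds on the right.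

The step drawn here, read from left to right, is a 1,3-dipolar cycloaddition of a nitrile imine to an alkyne.

Bond orders and energies carry the rest of the answer. Here by bond order is meant the Wiberg bond order in the IAO basis. Unless something else is named, barriers are counted from the complex of the two partners and given in electronic energy, in the gas phase, at B3LYP-D3(BJ)/def2-SVP.

How high is the barrier? The calculation gives a barrier that comes to 8.2 kcal/mol above the complex of the two partners, in electronic energy at B3LYP-D3(BJ)/def2-SVP in the gas phase. Beside it stands a barrier that comes to 11.0 kcal/mol above the complex of the two partners, in electronic energy at ωB97M-V/def2-TZVP//B3LYP-D3(BJ)/def2-SVP in the gas phase. The path runs in one stage.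

Where does the transition state lie on the way from the two partners to the ring? 15% of the stretch of the path in which the bonds change lies before the transition state. Early or late is judged here by the bond orders: on average the two forming bonds have come 13% of their way at the transition state (early under 40%, late over 60%), which makes it early; the place on the way, in per cent of the stretch, is a second measure.

Do C4-C3 and N7-C6 change together, or one after the other? Along the path C4-C3 changes before N7-C6. C4-C3 reaches half of its change at 36% of the stretch of the path in which the bonds change, and N7-C6 reaches half of its change at 63% of that stretch.

Look now at the distances C4-C3 and N7-C6. The point at 49% of the stretch of the path in which the bonds change has an electronic energy at B3LYP-D3(BJ)/def2-SVP in the gas phase of 16.3 kcal/mol below the complex of the two partners, with 1.65 Å for C4-C3 (bond order 0.92), 2.35 Å for N7-C6 (0.45). Then, for the same bonds C4-C3 and N7-C6, the point at 98% of that stretch has an energy of -82.6 kcal/mol, with 1.44 Å for C4-C3 (bond order 1.27), 1.51 Å for N7-C6 (1.11).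

The point at 98% of that stretch is not the path's end: its energy stands 23.0 kcal/mol above the minimum at the product end of the path. The step as a whole carries a -105.6 kcal/mol reaction energy between the minima at the two ends of the path, in electronic energy at B3LYP-D3(BJ)/def2-SVP in the gas phase.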